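Which bonds have to be made and broken in `CC[C:10]1=[CH:5][C:9](=[O:3])[C:1](=[O:7])[O:6]1>>CC[C:10]([CH:5]=[C:9]=[O:3])=[O:6].[C-:1]#[O+:7]`?

The step drawn here, read from left to right, is a loss of carbon monoxide from a furan-2,3-dione to an alpha-oxoketene.

Two bonds break, O6-C1 and C1-C9, and no new bond forms between atoms that were unbonded.

What does the reactant hold at these atoms? The reactant `CC[C:10]1=[CH:5][C:9](=[O:3])[C:1](=[O:7])[O:6]1` is a five-membered ring of O6, C1, C9, C5 and C10. C1 and C9 are neighbouring carbonyl carbons, C1 bearing O7 and C9 bearing O3. C10 carries O6 and an ethyl group, and C5 carries one hydrogen.

What do the atoms become? C1 leaves with O7 as carbon monoxide, `[C-:1]#[O+:7]`, where C1-O7 is drawn triple. O6-C10 rises to a double bond, which makes C10 a ketone carbon. C5-C10 drops to a single bond and C9-C5 rises to a double bond. The open chain `CC[C:10](=[O:6])[CH:5]=[C:9]=[O:3]` has C9 as its ketene carbon, doubly bonded to C5 and O3.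

Each barrier stands above the reactant at its lowest located minimum; nothing was optimised in a solvent model: the gas-phase geometries are kept, and the energy in such a model is computed on them as they are; barriers are told in electronic energy, at B3LYP-D3(BJ)/def2-SVP.

This step has a barrier of 30.3 kcal/mol in a conductor-like polarizable continuum model of acetonitrile and one of 31.5 kcal/mol in the SMD (solvation model based on density) continuum model of acetonitrile; that makes a shift of +1.2 kcal/mol.

Taking the 368 counted steps of the class together, the shift of the barrier has +1.2 kcal/mol as its median and +0.9 kcal/mol to +1.5 kcal/mol as the span of eight in ten; this step belongs to those counted and lies within that span.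

When a further step of the class is taken up, its barrier in the conductor-like model of acetonitrile plus 1.2 kcal/mol stands for the one in the SMD model of acetonitrile; the margin on that is 0.3 kcal/mol (so far does the span reach from its median); no error of a continuum model is in that margin, only the spread of the shift.

For the step at hand, 30.3 kcal/mol plus 1.2 kcal/mol gives 31.5 kcal/mol, the very value computed in the SMD model of acetonitrile, to the tenth; had nothing been added, 1.2 kcal/mol would lie between the two.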